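`CCO[C@:4]1(C)[CH:1]=[CH:7][O:5]1`

The bonds at stake are O5-C4, O5-C7, C1-C4 and C7-C1, in `CCO[C@:4]1(C)[CH:1]=[CH:7][O:5]1>>CCO/[C:4](C)=[CH:1]/[CH:7]=[O:5]`. O5-C4 breaks. O5-C7 rises to a double bond. C1-C4 rises to a double bond. C7-C1 drops to a single bond.

The reactant is a four-membered ring. C4 carries the ethoxy group and the methyl group, and C1 and C7 share the double bond of the ring. In the product the ring is gone: an open chain runs from C4 through C1 and C7 to O5, and the ethoxy and methyl groups stay on C4. The step drawn here, read from left to right, is a four-electron ring opening of a 2H-oxete.

How high is the climb from the ring to the saddle point? And does one figure describe that saddle point, or does the figure depend on how it is quoted? An energy needs a convention before anything else. The level is ωB97M-V/def2-TZVP//B3LYP-D3(BJ)/def2-SVP in the gas phase and the energies are given in electronic energy, unless something else is named; a barrier is counted from the reactant at its lowest located minimum.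

With that settled, the first question can be answered. The step has a barrier of 12.2 kcal/mol in electronic energy above the reactant at its lowest located minimum at ωB97M-V/def2-TZVP//B3LYP-D3(BJ)/def2-SVP in the gas phase.

What happens to this figure when the structures stay as they are and only the level of the energy changes? On the geometries optimised at B3LYP-D3(BJ)/def2-SVP, the saddle point's and those of the minima on both sides, the barrier in electronic energy above the reactant at its lowest located minimum in the gas phase comes to 8.9 kcal/mol at B3LYP-D3(BJ)/def2-SVP, 16.1 kcal/mol at M06-2X/6-31G(d), 13.2 kcal/mol at ωB97X-D/def2-SVP, 11.5 kcal/mol at ωB97X-D/def2-TZVP and 12.2 kcal/mol at ωB97M-V/def2-TZVP.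

How does each of these compare with the level that produced the geometries? To begin with, in electronic energy in the gas phase, the change from B3LYP-D3(BJ)/def2-SVP to M06-2X/6-31G(d)//B3LYP-D3(BJ)/def2-SVP raises the barrier, counted from the reactant at its lowest located minimum, by 7.2 kcal/mol. The next comparison brings in another functional: in electronic energy in the gas phase, the change from B3LYP-D3(BJ)/def2-SVP to ωB97X-D/def2-SVP//B3LYP-D3(BJ)/def2-SVP raises the barrier, counted from the reactant at its lowest located minimum, by 4.3 kcal/mol. A third comparison keeps that functional and enlarges the basis set: in electronic energy in the gas phase, the change from B3LYP-D3(BJ)/def2-SVP to ωB97X-D/def2-TZVP//B3LYP-D3(BJ)/def2-SVP raises the barrier, counted from the reactant at its lowest located minimum, by 2.6 kcal/mol.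

What does a surrounding continuum do to the barrier? Two solvents enter here, each through two models. For the first solvent, going from the gas phase to a conductor-like polarizable continuum model of acetonitrile at B3LYP-D3(BJ)/def2-SVP, in electronic energy, lowers the barrier, counted from the reactant at its lowest located minimum, by 2.4 kcal/mol. Its second model gives a further answer: going from the gas phase to the SMD (solvation model based on density) continuum model of acetonitrile at B3LYP-D3(BJ)/def2-SVP, in electronic energy, lowers the barrier, counted from the reactant at its lowest located minimum, by 2.1 kcal/mol. The other solvent comes next, and going from the gas phase to a conductor-like polarizable continuum model of toluene at B3LYP-D3(BJ)/def2-SVP, in electronic energy, lowers the barrier, counted from the reactant at its lowest located minimum, by 1.2 kcal/mol. Its second model completes the comparison: going from the gas phase to the SMD (solvation model based on density) continuum model of toluene at B3LYP-D3(BJ)/def2-SVP, in electronic energy, moves the barrier, counted from the reactant at its lowest located minimum, by 0.9 kcal/mol, which counts as about the same.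

One question remains: where does the step lead, once the chain has opened?

The step has a -30.5 kcal/mol reaction energy in electronic energy between the minima at the two ends of the path at B3LYP-D3(BJ)/def2-SVP in the gas phase.

It also has a -24.5 kcal/mol reaction energy in electronic energy between the minima at the two ends of the path at ωB97M-V/def2-TZVP//B3LYP-D3(BJ)/def2-SVP in the gas phase.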